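`CC(=O)[CH:3]=[N+:4]=[N-:8].C[C:5]#[C:2]c1ccccn1`

Five atoms make up the ring in which the bonds change: C3, N4 and N8 of the molecule `CC(=O)[CH:3]=[N+:4]=[N-:8]`, and C2 and C5 of the alkyne `C[C:5]#[C:2]c1ccccn1`. C3 bears the acetyl group and one hydrogen, and N8 stands at the open end of the chain C3, N4, N8. In the alkyne, C2 bears the pyridine ring and C5 a methyl group. The two ends of the chain must each bind to a carbon of the triple bond, and a five-membered ring closes.

Which alkyne carbon goes to C3, and which to N8? Here lies the fork, and the two answers lead to two different products. On path 2, drawn as `CC(=O)[CH:3]=[N+:4]=[N-:8].C[C:5]#[C:2]c1ccccn1>>CC(=O)[C@H:3]1[N:4]=[N:8][C:5](C)=[C:2]1c1ccccn1`, C3-C2 and N8-C5 are the new bonds. The pyridine ring then stands on the ring carbon bound to C3, and the methyl group on the ring carbon bound to N8. On path 1, drawn as `CC(=O)[CH:3]=[N+:4]=[N-:8].C[C:5]#[C:2]c1ccccn1>>CC(=O)[C@H:3]1[N:4]=[N:8][C:2](c2ccccn2)=[C:5]1C`, C3-C5 and N8-C2 are the new bonds, and the two groups have exchanged places. On either path, C3-N4 drops to a single bond. The triple bond between C2 and C5 ends up drawn as a double bond in both products.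

The drawings leave three things open, and the first of them needs a measure: by bond order is meant the Wiberg bond order in the IAO basis, at B3LYP-D3(BJ)/def2-SVP. How far have the new bonds come at each transition state? How high is each barrier? Do the two products differ in energy?

Start with path 2. Its transition state holds the five reacting atoms in a ring, with the carbonyl group on C3 s-trans. The optimised structure has C3-C2 at 2.22 Å and N8-C5 at 2.23 Å at the transition state of path 2. In terms of bond order, on average the two forming bonds stand at 28% of their change in bond order.

Now path 1. Here too the reacting atoms form a ring of five atoms, and the carbonyl group on C3 is again s-trans. The optimised structure has C3-C5 at 2.17 Å and N8-C2 at 2.28 Å at the transition state of path 1. In terms of bond order, on average the two forming bonds stand at 30% of their change in bond order.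

How high does each path reach? Both paths start from the same two molecules, and one convention serves for every energy that comes: here the level is ωB97M-V/def2-TZVP//B3LYP-D3(BJ)/def2-SVP in the gas phase, energies are told in electronic energy and a barrier is measured from the separated molecules, save where something else is named. In the calculation, the barrier in electronic energy above the separated molecules at ωB97M-V/def2-TZVP//B3LYP-D3(BJ)/def2-SVP in the gas phase on path 1, 18.6 kcal/mol, and that on path 2, 18.0 kcal/mol, are about the same. Stated as a gap, the barrier in electronic energy above the separated molecules at ωB97M-V/def2-TZVP//B3LYP-D3(BJ)/def2-SVP in the gas phase of path 2 and that of path 1 lie 0.6 kcal/mol apart, which counts as about the same. For the verdict, path 2 and path 1 lie too close to name a winner.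

What about the products? Each holds the same ring and the same groups, placed the other way round. For the whole reaction, the reaction energy in electronic energy between the separate, relaxed molecules of the two sides at ωB97M-V/def2-TZVP//B3LYP-D3(BJ)/def2-SVP in the gas phase on path 1, -51.9 kcal/mol, and that on path 2, -51.8 kcal/mol, are about the same.

Back to the two transition states, one question at a time. How much of the bond change has each one made? On this question, the mean share of their change in bond order that the two forming bonds have made at the transition state of path 1, 30%, and that at the transition state of path 2, 28%, are about the same. Where along its path does each one stand? The transition state is early in both paths. How evenly do the two new bonds advance on each path? On that count, the synchronicity at the transition state of path 2, 0.94, is larger than that at the transition state of path 1, 0.84.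

One more pair of barriers remains, from the method that produced the structures themselves: the barrier in electronic energy above the separated molecules at B3LYP-D3(BJ)/def2-SVP in the gas phase on path 1, 14.7 kcal/mol, and that on path 2, 13.9 kcal/mol, are about the same.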